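The isobutyl member is drawn as `CC(C)C/[CH:1]=[CH:6]/[CH2:3][SiH:7](C)C>>CC(C)C[C@H:1]([CH:6]=[CH2:3])[SiH:7](C)C`, and the 3-chlorophenyl member as `C[SiH:7](C)[CH2:3]/[CH:6]=[CH:1]/c1cccc(Cl)c1>>C[SiH:7](C)[C@@H:1](c1cccc(Cl)c1)[CH:6]=[CH2:3]`. Read from left to right, both reactions drawn here are of one class: each is a 1,3-silyl shift of an allylsilane.

The single change between the two structures is the group on C1: an isobutyl group in the isobutyl member, a 3-chlorophenyl group in the 3-chlorophenyl member. In both reactants, a three-carbon chain runs C1, C6, C3, with a double bond between C1 and C6. C3 is a methylene carbon bonded to the silicon atom Si7, which also carries two methyl groups and one hydrogen. C1 carries one hydrogen besides the varied group. The isobutyl group is joined to C1 through its own methylene carbon, while the 3-chlorophenyl group is joined through a ring carbon, with chlorine at the meta position of the ring. In both reactions, the Si7-C1 bond forms and the Si7-C3 bond breaks. C3-C6 rises to a double bond, and C6-C1 drops to a single bond. The varied group therefore sits directly on a reacting atom, the carbon that receives the silicon. Each product has C1 as a stereocentre bearing Si7, hydrogen, the varied group and a vinyl group made up of C6 and C3, with C3 as its terminal methylene carbon.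

The zero of both barriers is the reactant at its lowest located minimum; all barriers here are electronic energies from one level, B3LYP-D3(BJ)/def2-SVP; each structure is the one optimised in the gas phase, with the solvent model added by a single-point calculation; gaps of 1.0 kcal/mol or less are left uncalled. The isobutyl member comes to a barrier of 51.3 kcal/mol in the gas phase, the 3-chlorophenyl member to one of 47.6 kcal/mol: the 3-chlorophenyl member has the lower barrier, by 3.7 kcal/mol. The isobutyl member's barrier stands at 51.0 kcal/mol and the 3-chlorophenyl member's at 46.8 kcal/mol in a conductor-like polarizable continuum model of toluene: the two lie 4.2 kcal/mol apart, and the 3-chlorophenyl member has the lower barrier. The barriers move by -0.3 kcal/mol for the isobutyl member and by -0.8 kcal/mol for the 3-chlorophenyl member between the gas phase and the conductor-like model of toluene; taken as the 3-chlorophenyl member's barrier less the isobutyl member's, the gap is -3.7 kcal/mol in the gas phase and -4.2 kcal/mol in the conductor-like model of toluene, a move of 0.5 kcal/mol. Over 257 counted pairs, made of 198 reactions of this class, 0.6 kcal/mol is the median size of a barrier's move and 0.2 kcal/mol that of a gap's; eight of ten gaps move by 0.5 kcal/mol or less; where the gap is called in the gas phase, in 166 pairs, the order holds in the conductor-like model of toluene in 162, turns in none and is too close to call in 4; this pair is among those counted. Should a further pair of this class come up, carry the gap over from the gas phase to the conductor-like model of toluene unchanged and allow 0.5 kcal/mol, which covers eight cases of ten; against a gap's 0.2 kcal/mol, a barrier's own median move is 0.6 kcal/mol: twice as much or more; how true the continuum model is lies outside these numbers. This pair's gap moves by 0.5 kcal/mol, within the allowance of 0.5 kcal/mol; the pair's order holds: the 3-chlorophenyl member has the lower barrier in the gas phase and in the conductor-like model of toluene.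

How often such an estimate holds was counted on some computed cases of the class; for further cases it may hold less often.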